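Start with what sits on the atoms that react, in the reaction as drawn: `O=[c:2]1[o:1][n:8][c:5](-[c:7]2c(F)c(F)c(F)c(F)c2F)[o:4]1>>O=[C:2]=[O:1].Fc1c(F)c(F)[c:7]([N:8]=[C:5]=[O:4])c(F)c1F`. As drawn, from left to right, this step is a loss of carbon dioxide from a dioxazolone to an isocyanate (the Lossen type).

What do you see on the left? The reactant holds a five-membered ring made of C2, O1, N8, C5 and O4. C2 is a carbonyl carbon: it bears an unlabelled oxygen outside the ring, and it is bonded to both ring oxygens, O1 and O4. O1 has N8 as its other neighbour, so the ring contains a single bond between oxygen and nitrogen. C5 stands between N8 and O4 and carries the one substituent of the ring, a pentafluorophenyl group, attached through C7. And what stands next to C7? Two carbons of that six-membered ring, each bearing a fluorine. The remaining three carbons of the ring bear fluorine too, which makes five fluorines and leaves the ring with no hydrogen. No atom on either side of the reaction carries a formal charge.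

Now, which bonds have to change? Three bonds break and one forms. Take the ring atoms around C2 to begin with. N8-O1 breaks and C2-O4 breaks. That cuts C2 and O1 out of the ring, along with the unlabelled oxygen on C2. O1-C2 rises to a double bond, and C2 now bears two doubly bonded oxygens: this unit is the carbon dioxide on the right.

What happens at C7? C7-C5 breaks and C7-N8 forms, so the fluorinated ring changes its point of attachment from carbon to nitrogen. C5-O4 rises to a double bond. N8 stays bonded to C5, and the new chain of the isocyanate runs from the ring through N8 and C5 to O4.

Both barriers count from the reactant at its lowest located minimum, at B3LYP-D3(BJ)/def2-SVP, with geometries and harmonic frequencies of that level, as an ideal gas at 298.15 K and 1 atm; in this class one molecule passes through the saddle point. Added here are the changes in zero-point energy and thermal enthalpy and the entropy term, which is minus the temperature times the change in entropy. This reaction's barrier: 37.5 kcal/mol in electronic energy, 33.6 kcal/mol in free energy; the correction is -3.9 kcal/mol. By itself the entropy term is -1.7 kcal/mol: on one molecule's way to the saddle point, translation and nearly all rotation stay as they were. 233 reactions of the class are counted: their median correction is -4.2 kcal/mol, and four of five run from -4.8 kcal/mol to -3.7 kcal/mol; here it lies inside that range. Among these reactions a correction of -4.2 kcal/mol brought the electronic barrier to the one in free energy, within a margin of 0.6 kcal/mol, in at least four cases in five. Here: 37.5 kcal/mol less 4.2 kcal/mol leaves 33.3 kcal/mol, against 33.6 kcal/mol computed: 0.3 kcal/mol apart, inside the margin.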